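How far does the barrier of the step `C[CH:2]=[N+:4]=[N-:5].C[C:8](C1CCC1)=[CH2:7]>>C[C@@H:2]1[N:4]=[N:5][C@@:8](C)(C2CCC2)[CH2:7]1` differ from level to level when every level is taken on the structures optimised at one of them?

Two bonds have to be made: C2-C7 forms between the diazo carbon and the methylene end of the alkene, and N5-C8 forms between the terminal nitrogen and the alkene carbon that carries the methyl group and the cyclobutane ring. Nothing is drawn as broken. Of the bonds already present, C2-N4 drops to a single bond and C7-C8 drops to a single bond; neither is lost. In the product, C2, N4, N5, C8 and C7 make up a ring of five atoms, with a methyl group on C2 and with the methyl group and the cyclobutane ring on C8.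

As drawn, from left to right, this step is a 1,3-dipolar cycloaddition of a diazo compound to an alkene.

At the saddle point the reacting atoms form a ring of five atoms. That saddle point and the minima on both sides were optimised at B3LYP-D3(BJ)/def2-SVP, and every other level is a single point on those geometries. What does each other level do to the barrier? How high does the barrier stand at each level? And what reaction energy does each level assign to the step?

What follows is electronic energy at B3LYP-D3(BJ)/def2-SVP in the gas phase, with each barrier counted from the separated molecules, wherever nothing else is named.

Start with the change of basis set alone: going from B3LYP-D3(BJ)/def2-SVP to B3LYP-D3(BJ)/def2-TZVP//B3LYP-D3(BJ)/def2-SVP, in electronic energy in the gas phase, raises the barrier, counted from the separated molecules, by 2.6 kcal/mol. Next comes a change of functional alone: going from B3LYP-D3(BJ)/def2-SVP to PBE0-D3(BJ)/def2-SVP//B3LYP-D3(BJ)/def2-SVP, in electronic energy in the gas phase, moves the barrier, counted from the separated molecules, by 0.3 kcal/mol: the two values count as about the same. Two levels remain, each with its own functional and its own basis set. For the first of them, going from B3LYP-D3(BJ)/def2-SVP to M06-2X/6-311+G(d,p)//B3LYP-D3(BJ)/def2-SVP, in electronic energy in the gas phase, raises the barrier, counted from the separated molecules, by 3.1 kcal/mol. For the second, going from B3LYP-D3(BJ)/def2-SVP to ωB97X-D/6-311+G(d,p)//B3LYP-D3(BJ)/def2-SVP, in electronic energy in the gas phase, raises the barrier, counted from the separated molecules, by 3.7 kcal/mol.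

Now the barriers themselves, in the same order of levels. The level of the optimisation has an 11.4 kcal/mol barrier above the separated molecules, in electronic energy at B3LYP-D3(BJ)/def2-SVP in the gas phase. With the change of basis set alone, the calculation has a 14.0 kcal/mol barrier above the separated molecules, in electronic energy at B3LYP-D3(BJ)/def2-TZVP//B3LYP-D3(BJ)/def2-SVP in the gas phase. With the change of functional alone, this saddle point stands at an 11.1 kcal/mol barrier above the separated molecules, in electronic energy at PBE0-D3(BJ)/def2-SVP//B3LYP-D3(BJ)/def2-SVP in the gas phase. The first of the two remaining levels yields a 14.5 kcal/mol barrier above the separated molecules, in electronic energy at M06-2X/6-311+G(d,p)//B3LYP-D3(BJ)/def2-SVP in the gas phase. The second of them yields a 15.1 kcal/mol barrier above the separated molecules, in electronic energy at ωB97X-D/6-311+G(d,p)//B3LYP-D3(BJ)/def2-SVP in the gas phase.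

What lies between the two sides of the step, with the ring of the product closed? The level of the optimisation has a reaction energy of -37.5 kcal/mol between the separate, relaxed molecules of the two sides, in electronic energy at B3LYP-D3(BJ)/def2-SVP in the gas phase. The change of basis set alone comes to a reaction energy of -32.6 kcal/mol between the separate, relaxed molecules of the two sides, in electronic energy at B3LYP-D3(BJ)/def2-TZVP//B3LYP-D3(BJ)/def2-SVP in the gas phase. The change of functional alone comes to a reaction energy of -45.4 kcal/mol between the separate, relaxed molecules of the two sides, in electronic energy at PBE0-D3(BJ)/def2-SVP//B3LYP-D3(BJ)/def2-SVP in the gas phase. The first of the two remaining levels yields a reaction energy of -42.8 kcal/mol between the separate, relaxed molecules of the two sides, in electronic energy at M06-2X/6-311+G(d,p)//B3LYP-D3(BJ)/def2-SVP in the gas phase. The second of them yields a reaction energy of -43.6 kcal/mol between the separate, relaxed molecules of the two sides, in electronic energy at ωB97X-D/6-311+G(d,p)//B3LYP-D3(BJ)/def2-SVP in the gas phase.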